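In `C[C:3]#[N+:5][N-:4][C:8](c1ccc(Br)cc1)=[O:9]>>C[c:3]1[n:5][n:4][c:8](-c2ccc(Br)cc2)[o:9]1` the one bond that has to be made is C3-O9, and no bond has to be broken outright; the other three changes are changes of bond order, at N4-C8, C3-N5 and C8-O9. As drawn, from left to right, this step is a ring closure of an N-acyl nitrile imine to a 1,3,4-oxadiazole.

The reactant is a chain of five reacting atoms, running from C3 through N5 and N4 to C8 and ending at O9. At one end, C3 bears a methyl group and is joined to N5 by a triple bond as drawn. N5 carries a formal positive charge and N4, its singly bonded neighbour, a formal negative charge, so the molecule as a whole is neutral, with two adjacent charged nitrogen atoms. Neither nitrogen atom bears a substituent outside the chain. N4 is joined by a single bond to C8, the carbonyl carbon of the acyl group. C8 bears a double bond to O9 and a phenyl ring, and that ring carries a bromine atom para to C8. Neither C3 nor C8 bears a hydrogen atom, and O9 is bonded only to C8.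

The product is a neutral five-membered ring. C3-O9 is the new bond, and it closes the ring. C8-O9 drops to a single bond and N4-C8 rises to a double bond. Written with localised bonds, C3-N5 is a double bond in the ring. C3 keeps its methyl group and now bears O9 as well, C8 keeps the bromophenyl ring, and O9 now links C3 and C8.

Gas phase, electronic energies, barriers from the reactant at its lowest located minimum; the geometries come from B3LYP-D3(BJ)/def2-SVP. This step's barrier is 7.1 kcal/mol at B3LYP-D3(BJ)/def2-SVP and 6.4 kcal/mol at B3LYP-D3(BJ)/def2-TZVP: it moves by -0.7 kcal/mol. The 97 steps of its class computed alike show -0.2 kcal/mol in the median for that change, eight of ten between -0.9 kcal/mol and -0.1 kcal/mol: this step lies inside that span. The class's median move, -0.2 kcal/mol, is small: what counts on a next step of this class computed alike is the allowance: the barrier at B3LYP-D3(BJ)/def2-SVP with the median added came within 0.7 kcal/mol of the barrier at B3LYP-D3(BJ)/def2-TZVP in eight of ten or more of these steps. For this step the sum is 6.9 kcal/mol and the barrier at B3LYP-D3(BJ)/def2-TZVP 6.4 kcal/mol: 0.5 kcal/mol apart, within the allowance; taken as it is, the barrier at B3LYP-D3(BJ)/def2-SVP misses that at B3LYP-D3(BJ)/def2-TZVP by 0.7 kcal/mol; this step is one of the 97 steps counted.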